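`CCC(=O)C(C)(C)[C:4]#[CH:5].C[S:1][OH:6]>>CCC(=O)C(C)(C)/[CH:4]=[CH:5]/[S@:1](C)=[O:6]`

`CC(C)([N+](=O)[O-])[C:4]#[CH:5].C[S:1][OH:6]>>CC(C)([N+](=O)[O-])/[CH:4]=[CH:5]/[S@@:1](C)=[O:6]`

The two reactions drawn here belong to one class: read from left to right, each is a syn addition of a sulfenic acid to an alkyne over five centres, giving the vinyl sulfoxide.

One group is swapped between the two structures: the propanoyl member has a propanoyl group where the nitro member has a nitro group. In both members that group stands on a carbon that also bears two methyl groups and is bonded to C4. The group is therefore on no reacting atom and next to none; it lies one carbon further off from C4. In the propanoyl member, this carbon is bonded to a carbonyl carbon that carries an ethyl group. In the nitro member, it is bonded to a nitrogen with two oxygens, drawn with a positive charge on nitrogen and a negative charge on one oxygen. Each alkyne is terminal: C4 is triply bonded to C5, and C5 bears a hydrogen. The partner is the same sulfenic acid in both members, with a methyl group and O6 on S1 and H6 on O6. Two bonds form, C4-H6 and C5-S1, and one breaks, O6-H6. C4-C5 is drawn triple in the alkyne and double in the product. In each product, C5 carries S1, which keeps its methyl group and is drawn doubly bonded to O6. C4 carries the former H6 and the substituted carbon, which stands opposite S1 across C4-C5.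

All barriers here are electronic energies from one level, B3LYP-D3(BJ)/def2-SVP; a barrier means, for both members, the height above the separated molecules; gaps of 1.0 kcal/mol or less are left uncalled; one set of geometries, from the gas phase, serves both media.

For the propanoyl member the barrier in the gas phase is 8.6 kcal/mol, for the nitro member it is 5.4 kcal/mol: the two lie 3.2 kcal/mol apart, and the nitro member has the lower barrier.

The propanoyl member's barrier stands at 10.2 kcal/mol and the nitro member's at 7.0 kcal/mol in a conductor-like polarizable continuum model of toluene; the nitro member's is the lower by 3.2 kcal/mol.

The propanoyl member's barrier moves by +1.6 kcal/mol from the gas phase to the conductor-like model of toluene, the nitro member's by +1.6 kcal/mol: taken as the nitro member's barrier less the propanoyl member's, the gap is -3.2 kcal/mol before the change and after, the same to the tenth.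

Among 212 counted pairs that 169 reactions of the class form, a single barrier moves by a median of 1.7 kcal/mol, the gap of a pair by a median of 0.2 kcal/mol, signs left aside; eight of ten gaps stay within 0.4 kcal/mol; 99 of the pairs have a gap that is called in the gas phase: in the conductor-like model of toluene the order is kept in 94 of these, turned round in none and too close to call in 5; this pair is one of those counted.

If a further pair of this class is in question, what the gap is in the gas phase serves as the estimate in the conductor-like model of toluene, and eight of ten stay within 0.4 kcal/mol of that; the barriers themselves move at least twice as far: 1.7 kcal/mol in the median against 0.2 kcal/mol; these numbers are on the change of medium alone, not on how true the continuum model is.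

This pair's own move of the gap, 0.0 kcal/mol, lies within the 0.4 kcal/mol that covers eight cases of ten; and the order stands: the lower barrier is the nitro member's in the gas phase and in the conductor-like model of toluene.

How often such an estimate holds was counted on some computed cases of the class; for further cases it may hold less often.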